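Notes to self on the cycloaddition of `Br[c:4]1[cH:5][cH:7]o[cH:6]1` with `O=[N+]([O-])/[CH:9]=[CH:2]/C(F)(F)F`. Start with who sits where. In the furan, C6 and C7 are the two ring carbons next to the oxygen. C4 carries the bromine and is bonded to C6, while C5 carries a hydrogen and is bonded to C7. In the alkene, C9 bears the nitro group and C2 bears the trifluoromethyl group, trans to each other. Two bonds form: C7-C2 and C6-C9. C5-C4 rises to a double bond, and C4-C6, C5-C7 and C2-C9 drop to single bonds. The reacting atoms make a ring of six at the transition state, on the endo path, and the product is the oxygen-bridged bicycle `O=[N+]([O-])[C@@H]1[C@@H](C(F)(F)F)[C@@H]2C=C(Br)[C@H]1O2`.

What would one say with no computer at hand? The forecaster reasoned that the furan should be a reluctant diene, that it would give up the stabilisation of its ring on addition, and that the bridged adduct would be prone to fall apart again. From that it expected only a mild release of energy. The forecaster thought that the nitro group and the trifluoromethyl group would both pull down the frontier orbital of the alkene, and that this should keep the climb moderate. The forecaster judged that the bromine would add only a small upward nudge to the barrier.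

Now the numbers, and first the convention: barriers are counted from the separated molecules; unless something else is named they are given in electronic energy, in the gas phase, at ωB97M-V/def2-TZVP//B3LYP-D3(BJ)/def2-SVP. In that convention the saddle point has a barrier in electronic energy above the separated molecules at ωB97M-V/def2-TZVP//B3LYP-D3(BJ)/def2-SVP in the gas phase that comes to 12.1 kcal/mol. The blind forecast of 15.5 kcal/mol for the barrier in electronic energy above the separated molecules at ωB97M-V/def2-TZVP//B3LYP-D3(BJ)/def2-SVP in the gas phase came out 3.4 kcal/mol too high. For the far side of the path the calculation gives a reaction energy of -22.1 kcal/mol in electronic energy between the separate, relaxed molecules of the two sides at ωB97M-V/def2-TZVP//B3LYP-D3(BJ)/def2-SVP in the gas phase. On the energy of reaction, the blind forecast of -9.0 kcal/mol for the reaction energy in electronic energy between the separate, relaxed molecules of the two sides at ωB97M-V/def2-TZVP//B3LYP-D3(BJ)/def2-SVP in the gas phase came out 13.1 kcal/mol too high.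

From where is the count taken? The two partners form a complex on the way in, and with that as the starting point the same saddle point shows a barrier in electronic energy above the complex of the two partners at ωB97M-V/def2-TZVP//B3LYP-D3(BJ)/def2-SVP in the gas phase that comes to 18.3 kcal/mol. At the level of the geometries, counted from the complex of the two partners the barrier in electronic energy at B3LYP-D3(BJ)/def2-SVP in the gas phase is 8.9 kcal/mol higher than counted from the separated molecules. One caution: in a basis of this size each partner borrows the other's basis functions once the two are close, which lowers the complex and the transition state by a few kcal/mol against the separated molecules (basis-set superposition).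

Then the level of theory, with the geometries kept fixed: on the geometries optimised at B3LYP-D3(BJ)/def2-SVP, the saddle point's and those of the minima on both sides, the barrier in electronic energy above the separated molecules in the gas phase comes to 7.8 kcal/mol at B3LYP-D3(BJ)/def2-SVP, 17.8 kcal/mol at B3LYP/6-31G(d), 12.1 kcal/mol at M06-2X/def2-TZVP, 10.2 kcal/mol at ωB97X-D/def2-SVP and 12.1 kcal/mol at ωB97M-V/def2-TZVP. Written as shifts for quick reference, set against B3LYP-D3(BJ)/def2-SVP, B3LYP/6-31G(d)//B3LYP-D3(BJ)/def2-SVP raises the barrier, counted from the separated molecules, by 10.0 kcal/mol, both in electronic energy in the gas phase. Next, set against B3LYP-D3(BJ)/def2-SVP, M06-2X/def2-TZVP//B3LYP-D3(BJ)/def2-SVP raises the barrier, counted from the separated molecules, by 4.3 kcal/mol, both in electronic energy in the gas phase. Third in the set, set against B3LYP-D3(BJ)/def2-SVP, ωB97X-D/def2-SVP//B3LYP-D3(BJ)/def2-SVP raises the barrier, counted from the separated molecules, by 2.4 kcal/mol, both in electronic energy in the gas phase.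

The medium comes at the end of these notes. For the polar continuum, going from the gas phase to a conductor-like polarizable continuum model of acetonitrile at B3LYP-D3(BJ)/def2-SVP, in electronic energy, moves the barrier, counted from the separated molecules, by 0.8 kcal/mol, which counts as about the same. For the other solvent, going from the gas phase to a conductor-like polarizable continuum model of toluene at B3LYP-D3(BJ)/def2-SVP, in electronic energy, moves the barrier, counted from the separated molecules, by 0.4 kcal/mol, which counts as about the same. With the second solvent model, going from the gas phase to the SMD (solvation model based on density) continuum model of toluene at B3LYP-D3(BJ)/def2-SVP, in electronic energy, moves the barrier, counted from the separated molecules, by 0.0 kcal/mol, which counts as about the same.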